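A: The bonds to be made and broken can be read from `CCC(=O)c1ccc(/[N:4]=[C:3](\C)[N:9]=[N+:6]=[N-:8])cc1>>CCC(=O)c1ccc(-[n:4]2[c:3](C)[n:9][n:6][n:8]2)cc1`. N4-N8 forms, and no bond has to break.

B: What about N4-C3, C3-N9 and N6-N8?

A: All three are present on both sides of the arrow, so each pair of atoms stays joined.

B: What is bonded to what on the left?

A: N4 carries the aryl ring with its ketone group and is double-bonded to C3. C3 carries the methyl group and N9. N9, N6 and N8 make up the azide chain, with N6 in the middle, drawn with a plus, and N8 at the terminus, drawn with a minus.

B: Which atom of the chain takes the new bond?

A: N8, the terminal one, and its partner is N4.

B: And on the right?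

A: `CCC(=O)c1ccc(-[n:4]2[n:8][n:6][n:9][c:3]2C)cc1` carries a five-membered ring of four nitrogens and one carbon. The atoms of the new ring are N4, C3, N9, N6 and N8. The aryl ring stays on N4, the methyl group stays on C3, and the ketone group appears unchanged on both sides.

A: The step drawn here, read from left to right, is an azide-tetrazole ring closure.

B: Which conventions go with the path?

A: Barriers are counted from the minimum at the reactant end of the path; unless something else is named they are given in electronic energy, in the gas phase, at B3LYP-D3(BJ)/def2-SVP. Also, bond orders are Wiberg bond orders in the IAO basis and charges are IAO charges.

B: In how many stages do the bonds change?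

A: Along the path the bonds change in one stage.

B: Where does the transition state lie?

A: The transition state lies at 34% of the stretch of the path in which the bonds change. Judged by how far the bond changes have come, the transition state is early.

B: How high does it stand?

A: The climb comes out as a 14.6 kcal/mol barrier in electronic energy above the minimum at the reactant end of the path at B3LYP-D3(BJ)/def2-SVP in the gas phase. Beside it stands a 15.3 kcal/mol barrier in electronic energy above the minimum at the reactant end of the path at ωB97M-V/def2-TZVP//B3LYP-D3(BJ)/def2-SVP in the gas phase.

B: What does N4-N8 look like further along?

A: At 48% of the stretch of the path in which the bonds change the electronic energy at B3LYP-D3(BJ)/def2-SVP in the gas phase is 13.8 kcal/mol above the minimum at the reactant end of the path, with N4-N8 at 1.99 Å (bond order 0.49).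

B: Where is N4-N8 half changed?

A: N4-N8 is half changed at 59% of the stretch of the path in which the bonds change.

B: And how does N4-N8 stand at the close of that stretch?

A: At 96% of the stretch of the path in which the bonds change the electronic energy at B3LYP-D3(BJ)/def2-SVP in the gas phase is 3.7 kcal/mol below the minimum at the reactant end of the path, with N4-N8 at 1.46 Å (bond order 1.08). At 96% of that stretch the path is not yet at its end: the energy there lies 6.8 kcal/mol above the minimum at the product end of the path. The step has a reaction energy of -10.5 kcal/mol in electronic energy between the minima at the two ends of the path at B3LYP-D3(BJ)/def2-SVP in the gas phase.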